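Picture what the forecaster had to work with. It saw the reactant `C[C:8]1=[CH:7]O[C@@H:5](O)[C:3]1=O`, the product `C[C:8](=[C:3]=O)[C@H:7]1O[C@H:5]1O`, the four bonds that change, and the level and medium of the calculation. It saw no energy, no length and no bond order.

What can you read off the drawings yourself? The reactant is a ring of five atoms. C5 carries a hydroxyl group and is bonded to the ring oxygen and to C3, the carbonyl carbon. C7 is bonded to the same ring oxygen and to C8, which carries the methyl group. C5-C3 breaks and C5-C7 forms, so the product holds a ring of three atoms made of C5, C7 and the oxygen. C3-C8 rises to a double bond. C8-C7 drops to a single bond. The reacting atoms C5, C7, C8 and C3 form a ring of four atoms at the saddle point.

How did the forecaster argue toward a barrier? It reasoned that the conjugation between the enol ether and the ketone would be given up. It expected the small ring and the ketene to make the product costly. The forecaster thought that the hydroxyl group and the ring oxygen could steady positive character on C5, but it judged that this could not pay for breaking a bond to a carbonyl carbon in so tight an arrangement. On position, the forecaster concluded that a costly product should put the transition state on the product's side. On the lengths, it expected the breaking bond to be stretched and the new bond to be already close, since it thought the small ring would have to be in place for the ketene to be released.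

Now the calculation. At the saddle point it gives 1.92 Å for C5-C7 and 2.29 Å for C5-C3 at the transition state. A word on conventions for what comes next: the bond orders are of Wiberg's kind, in the IAO basis and the charges are IAO charges, at B3LYP-D3(BJ)/def2-SVP on the data set's geometries. On how far each bond has come: C5-C7 has made 50% of its change in bond order at the transition state, and C5-C3 has made 75% of its change in bond order. The calculation also gives C3-C8 with a bond order of 1.49 and C8-C7 with a bond order of 1.17.

How high is the saddle point? Before any energy, note the convention: what follows is electronic energy at B3LYP-D3/TZVP in the gas phase wherever nothing else is named, with each barrier counted from the reactant as the data set optimised it on its own. The energies are the RGD1 data set's own, at B3LYP-D3/TZVP; the set assigned the saddle point to this reaction with a trained classifier and reports no path followed from it at a DFT level; bond orders and charges are ours, at B3LYP-D3(BJ)/def2-SVP on the data set's geometries. For the forward direction the calculation gives a 79.0 kcal/mol barrier in electronic energy at B3LYP-D3/TZVP in the gas phase (above the reactant as the data set optimised it on its own). Between the two sides it gives a reaction energy of 32.2 kcal/mol in electronic energy at B3LYP-D3/TZVP in the gas phase (between the molecules of the two sides, each as the data set optimised it on its own). For the way back it gives a 46.8 kcal/mol reverse barrier in electronic energy at B3LYP-D3/TZVP in the gas phase (above the product as the data set optimised it on its own).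

Now take the guesses one at a time. On the new bond: the blind forecast of 1.95 Å for C5-C7 at the transition state came out 0.03 Å too long, which counts as a hit. On the breaking bond: the forecast of 2.15 Å for C5-C3 came out 0.14 Å too short, which counts as a hit. On where the transition state lies: the blind forecast that the transition state would be late holds: this is a late transition state. On the height: the blind forecast of 55.0 kcal/mol for the barrier in electronic energy at B3LYP-D3/TZVP in the gas phase (above the reactant as the data set optimised it on its own) came out 24.0 kcal/mol too low.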